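In `CO/[CH:7]=[CH:1]/CCC/[CH:8]=[C:2](\C(F)(F)F)[CH:3]=[CH2:9]>>CO[C@H:7]1[CH2:9][CH:3]=[C:2](C(F)(F)F)[C@H:8]2CCC[C@@H:1]21` the bonds to be made are C9-C7 and C8-C1, and no two bonded atoms have to part. As drawn, from left to right, this step is an intramolecular Diels-Alder reaction.

What is the reactant? The molecule `[CH2:9]=[CH:3]/[C:2](=[CH:8]/CCC/[CH:1]=[CH:7]/OC)C(F)(F)F` is one open chain with three carbon-carbon double bonds. A methoxy group stands at one end of the chain, on C7, and a terminal methylene, C9, stands at the other end.

Which atoms form the diene? Four carbons in a row do: C8, C2, C3 and C9, with double bonds at C2-C8 and C9-C3 and a single bond at C3-C2. C9 bears two hydrogens, C3 and C8 one hydrogen each, and C2 bears the trifluoromethyl group. C8 also carries a chain of three methylene groups.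

Which double bond meets that diene? It is the C7-C1 double bond, at the other end of the chain of three methylene groups. C7 bears the methoxy group and one hydrogen; C1 bears one hydrogen and the chain. As drawn, the methoxy group and the chain lie on opposite sides of C7-C1, and the chain and the trifluoromethyl group lie on the same side of C2-C8.

Which way do the remaining bonds change? C9-C3, C2-C8 and C7-C1 each drop to a single bond, and C3-C2 rises to a double bond.

What is new in the product? In `CO[C@H:7]1[CH2:9][CH:3]=[C:2](C(F)(F)F)[C@H:8]2CCC[C@H:1]12` a six-membered ring runs through C7, C9, C3, C2, C8 and C1, and it shares the new C8-C1 bond with a five-membered ring that holds the three methylene groups. The methoxy group now stands on a saturated ring carbon, C7, the trifluoromethyl group stands on the ring double bond, at C2, and C8 and C1 each keep one hydrogen at the ring fusion.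

B3LYP-D3(BJ)/def2-SVP, gas phase, for energies, geometries and harmonic frequencies alike; in this class one molecule passes through the saddle point, and both barriers count from the reactant at its lowest located minimum. Vibrations keep half a quantum each even at absolute zero: the zero-point energy; its change on the way to the saddle point goes into the barrier. This reaction's barrier: 22.3 kcal/mol in electronic energy, 22.7 kcal/mol with zero-point energy; the correction is +0.4 kcal/mol. Four in five of 338 counted reactions of the class show a correction from +0.4 kcal/mol to +1.1 kcal/mol, median +0.8 kcal/mol. For a further reaction of the class: its electronic barrier plus 0.8 kcal/mol, margin 0.4 kcal/mol: enough in at least four of five counted reactions. This reaction's own sum, 23.1 kcal/mol, misses the computed 22.7 kcal/mol by 0.4 kcal/mol: inside the margin.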